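What exactly is drawn? `C[CH-:11][NH+:15]=[CH2:3].C[C@@H:9]1O[CH2:14]1>>C[CH:11]1[NH:15][CH2:3][CH2:14]O[CH:9]1C` is the first reaction, and `[H]/[N:5]=[CH:13]/[N:8]=[CH:6]\O.C=[CH:10]O>>C=[C:10](O)[CH:6](O)/[N:8]=[CH:13]\[NH2:5]` is the second. A careful sceptic takes nothing from either arrow on trust and starts with the named atoms, one at a time, reading each from the structures alone.

The open chain of the first reaction is `C[CH-:11][NH+:15]=[CH2:3]`. C11 carries a methyl group, one hydrogen and a formal negative charge. N15, its neighbour, carries one hydrogen and a formal positive charge. C3 is a methylene end, joined to N15 by a double bond. The partner of that chain is `C[C@@H:9]1O[CH2:14]1`, a three-membered ring of two carbons and one oxygen. C9 is the ring carbon with the methyl group and one hydrogen, and C14 is the ring's methylene carbon.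

The second reaction opens with another chain, `[H]/[N:5]=[CH:13]/[N:8]=[CH:6]\O`. N5 is a nitrogen with one hydrogen, joined by a double bond to C13. C13 is a carbon with one hydrogen, and a single bond runs from it to N8. N8 bears no hydrogen and is joined by a double bond to C6. C6 has one hydrogen and a hydroxyl group. The partner here is `C=[CH:10]O`, in which C10 carries a hydroxyl group and H10, the named hydrogen, and has a double bond to a methylene end.

Now the changes, checked bond by bond. Start with the three-membered ring and the charged chain. C9-C11 forms and C14-C3 forms, and in the same step C9-C14 breaks, which opens the ring. C3-N15 drops to a single bond. At the saddle point the reacting atoms form a ring of five atoms: C9, C11, N15, C3 and C14. The product is `C[CH:11]1[NH:15][CH2:3][CH2:14]O[CH:9]1C`. Count its ring: C11, N15, C3, C14, the oxygen and C9, six atoms. The two methyl groups now sit on the neighbouring ring carbons C11 and C9, and N15 is a neutral ring nitrogen that keeps its hydrogen.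

The other drawing needs the same check. C6-C10 forms. C10-H10 breaks and N5-H10 forms, which moves H10 from carbon to nitrogen. Along the chain, N5-C13 drops to a single bond, C13-N8 rises to a double bond and C6-N8 drops to a single bond. At the saddle point the reacting atoms form a ring of six atoms: C6, C10, H10, N5, C13 and N8. The product is `C=[C:10](O)[CH:6](O)/[N:8]=[CH:13]\[NH2:5]`, and it holds no ring at all. N5 is now an amino end with two hydrogens. C6 is bonded to a hydrogen, a hydroxyl group, N8 and C10. C10 keeps its hydroxyl group and its double bond to the methylene end.

Where are the two alike, and where do they part? In each, two bonds form and one breaks. The new bonds of the first reaction both join carbon to carbon, while those of the second join carbon to carbon and nitrogen to hydrogen. The bond that breaks joins carbon to carbon in the first reaction and carbon to hydrogen in the second. The first reaction starts with formal charges and ends in a ring; the second starts neutral and ends in an open chain. The hydrogens of the first reaction all sit on carbon, apart from the one on N15. Those of the second sit on carbon, on N5 and on the hydroxyl oxygens.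

Side by side, in the second reaction a hydrogen is among the atoms whose bonds form or break, in the first reaction none is; both start from two molecules and end as one; the two are paired because their electronic barriers lie within 5.0 kcal/mol, their heavy atoms within three, they share no molecule and are not of one class.

Back at the three-membered ring, its oxygen stays bonded to C9 and to C14 from start to end. The hydroxyl groups on C6 and C10 likewise stay where they are drawn.

All barriers here stand at ωB97M-V/def2-TZVP on geometries from B3LYP-D3(BJ)/def2-SVP in the gas phase; each barrier is counted from the separated molecules. Zero-point and thermal terms come from a frequency calculation at B3LYP-D3(BJ)/def2-SVP, at 298.15 K.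

For the first reaction, in kcal/mol: 48.0 in electronic energy, 48.9 with zero-point energy, 48.3 as an enthalpy, 61.1 as a free energy (harmonic, 1 atm), 59.5 as a free energy (low modes after Grimme, 1 M). From electronic energy to free energy, the second reaction's barrier in kcal/mol reads 47.9 (electronic energy), 46.1 (zero-point energy added), 45.8 (enthalpy), 57.9 (free energy, harmonic, 1 atm), 56.2 (free energy, low modes after Grimme, 1 M).

Each right-hand side is drawn with every atom neutral.

At 298.15 K a move of the standard state from 1 atm to 1 M takes 1.9 kcal/mol (RT ln 24.46) off both free-energy barriers: two molecules become one saddle point in each reaction. Apart from the standard state, the last step moves the first reaction's barrier by +0.3 and the second's by +0.2 kcal/mol: the low modes' treatment after Grimme.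

The two barriers, within 1.0 kcal/mol of each other in electronic energy, lie 3.3 kcal/mol apart in free energy (low modes after Grimme, 1 M), the first reaction's the higher. Step by step, the first reaction's barrier less the second's changes by +2.7 with zero-point energy, by -0.3 on the way to enthalpy, by +0.7 on the way to free energy and by +0.1 kcal/mol in the last step: together +3.2 kcal/mol, from +0.1 kcal/mol in electronic energy to +3.3 kcal/mol in free energy (low modes after Grimme, 1 M); a plus raises the first reaction's barrier against the second's. Of the four steps zero-point energy moves the gap most; in 57 of every 100 pairs of this kind (a hydrogen at the changing bonds in one reaction alone; both from two molecules to one) chosen as this one is, computed alike, in which one step leads at all, the same step leads. Zero-point energy shifts the second reaction's barrier by -1.8 and the first reaction's by +0.9 kcal/mol; the lower of the two steps is the second reaction's.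

C10-H10, the bond that breaks in the second reaction, joins H10 to the carbon that bears the hydroxyl group and the double bond to the methylene end.

Counted off the drawings, the first reaction has thirteen bonds to hydrogen at its start and the second eight. Above 2,500 cm-1 the first reaction has thirteen modes in the two separate molecules and thirteen at the saddle point, the second eight and seven; in both the first count equals the number of bonds to hydrogen atoms; C10-H10, the one bond to hydrogen that breaks in the second reaction, stands beside one such mode that is missing at its saddle point; the first reaction has no bond to hydrogen that breaks and keeps every such mode. The modes above 2,500 cm-1 move the first reaction's barrier by -0.6 and the second's by -3.4 kcal/mol: the second reaction's part is the lower; all other modes together move the first's by +1.5 and the second's by +1.6 kcal/mol. In this pair, as in 67 of 100 of its kind, the lower zero-point step is that of the reaction with a hydrogen among the atoms whose bonds form or break; here every pair of the kind is counted, whichever step leads, and only the two zero-point steps are compared. The modes above 2,500 cm-1 are the stretches of the bonds to hydrogen; in the second reaction the hydrogen whose bond breaks has no such stretch at the saddle point, and that stretch's zero-point energy comes off the barrier; the modes above 2,500 cm-1 put 2.8 kcal/mol between the two zero-point steps, and all other modes together close 0.1 kcal/mol of that gap again.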